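`N#Cc1cccc([N:6]=[N+:9]=[N-:2])c1.O=C(C(F)(F)F)[CH:4]=[CH2:1]`

The ring in which the bonds change has five atoms at the saddle point, N6, N9, N2, C4 and C1, and they belong to this step: `N#Cc1cccc([N:6]=[N+:9]=[N-:2])c1.O=C(C(F)(F)F)[CH:4]=[CH2:1]>>N#Cc1cccc([N:6]2[N:9]=[N:2][C@@H:4](C(=O)C(F)(F)F)[CH2:1]2)c1`.

The step drawn here, read from left to right, is a 1,3-dipolar cycloaddition of an azide to an alkene.

Which atoms meet? N6, N9 and N2 make up the azide chain, and N6 carries the benzene ring with its cyano group. C1 and C4 are the two carbons of the double bond: C1 is a methylene end, and C4 bears a carbonyl group whose carbon also holds a trifluoromethyl group. Reading across the arrow, N6-C1 forms and N2-C4 forms. C1-C4 drops to a single bond, and so does N6-N9. The two new bonds close a ring.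

What shape does the saddle point take around C4? It is s-cis: the non-reacting carbonyl group on C4 has its oxygen on the same side of its bond to C4 as the double bond C1-C4.

Where were these structures found? The saddle point and the minima on both sides were optimised at B3LYP-D3(BJ)/def2-SVP, and every other level here is a single point on those geometries.

How high is the barrier at the geometry's own level, and how much energy does the step release? Unless the sentence names something else, read every energy as electronic energy at B3LYP-D3(BJ)/def2-SVP in the gas phase and every barrier as measured from the separated molecules. The calculation gives a barrier of 9.2 kcal/mol in electronic energy above the separated molecules at B3LYP-D3(BJ)/def2-SVP in the gas phase. Across the whole step it has a -25.3 kcal/mol reaction energy in electronic energy between the separate, relaxed molecules of the two sides at B3LYP-D3(BJ)/def2-SVP in the gas phase.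

What does the barrier come to when the basis set is the one thing that changes? This single point has a barrier of 13.2 kcal/mol in electronic energy above the separated molecules at B3LYP-D3(BJ)/def2-TZVP//B3LYP-D3(BJ)/def2-SVP in the gas phase. The two sides of the step stand at a -17.9 kcal/mol reaction energy in electronic energy between the separate, relaxed molecules of the two sides at B3LYP-D3(BJ)/def2-TZVP//B3LYP-D3(BJ)/def2-SVP in the gas phase. Set against B3LYP-D3(BJ)/def2-SVP, B3LYP-D3(BJ)/def2-TZVP//B3LYP-D3(BJ)/def2-SVP raises the barrier, counted from the separated molecules, by 4.0 kcal/mol; both barriers are in electronic energy in the gas phase.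

And when the basis set stays and the functional changes? Here the computed step shows a barrier of 8.7 kcal/mol in electronic energy above the separated molecules at PBE0-D3(BJ)/def2-SVP//B3LYP-D3(BJ)/def2-SVP in the gas phase. Its two sides come out at a -33.4 kcal/mol reaction energy in electronic energy between the separate, relaxed molecules of the two sides at PBE0-D3(BJ)/def2-SVP//B3LYP-D3(BJ)/def2-SVP in the gas phase. Set against B3LYP-D3(BJ)/def2-SVP, PBE0-D3(BJ)/def2-SVP//B3LYP-D3(BJ)/def2-SVP moves the barrier, counted from the separated molecules, by 0.5 kcal/mol: the two values count as about the same; both barriers are in electronic energy in the gas phase.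

What does a third functional give on that same basis set? The structures now carry a barrier of 13.0 kcal/mol in electronic energy above the separated molecules at ωB97X-D/def2-SVP//B3LYP-D3(BJ)/def2-SVP in the gas phase. For the whole step there is a -31.7 kcal/mol reaction energy in electronic energy between the separate, relaxed molecules of the two sides at ωB97X-D/def2-SVP//B3LYP-D3(BJ)/def2-SVP in the gas phase. Set against B3LYP-D3(BJ)/def2-SVP, ωB97X-D/def2-SVP//B3LYP-D3(BJ)/def2-SVP raises the barrier, counted from the separated molecules, by 3.8 kcal/mol; both barriers are in electronic energy in the gas phase.

One level remains, and it differs from the geometry's own in functional and basis set alike. What does it give? The same saddle point has a barrier of 15.1 kcal/mol in electronic energy above the separated molecules at ωB97M-V/def2-TZVP//B3LYP-D3(BJ)/def2-SVP in the gas phase. Between the two sides lies a -27.1 kcal/mol reaction energy in electronic energy between the separate, relaxed molecules of the two sides at ωB97M-V/def2-TZVP//B3LYP-D3(BJ)/def2-SVP in the gas phase. Set against B3LYP-D3(BJ)/def2-SVP, ωB97M-V/def2-TZVP//B3LYP-D3(BJ)/def2-SVP raises the barrier, counted from the separated molecules, by 5.9 kcal/mol; both barriers are in electronic energy in the gas phase.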